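Notes to self on the step `CC(C)[C:8]#[N+:7][O-:1].C[C:9](Br)=[CH2:5]>>CC(C)[C:8]1=[N:7][O:1][CH2:5][C@@:9]1(C)Br`. Start with what hangs on the reacting atoms. In `CC(C)[C:8]#[N+:7][O-:1]` the carbon C8 carries an isopropyl group and is joined to N7, which bears the formal positive charge, while O1 bears the negative one. In `C[C:9](Br)=[CH2:5]` the carbon C9 carries a methyl group and a bromine, and C5 is a plain methylene end. Going to `CC(C)[C:8]1=[N:7][O:1][CH2:5][C@@:9]1(C)Br`, C8-C9 forms and O1-C5 forms. The drawn triple bond C8-N7 drops to a double bond, and C9-C5 drops to a single bond. The product ring has five members, and C9 ends up with four non-hydrogen neighbours.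

The forecaster reasoned that the isopropyl group on the dipole carbon and the two substituents on the alkene carbon would get in each other's way where the carbon-carbon bond is made. It expected this to put the barrier somewhat above that of a plain terminal alkene. For the reaction energy the forecaster argued that trading two pi bonds for two sigma bonds in a comfortable ring should release a lot of energy, and it thought that the groups around the new quaternary carbon would take some of that back.

Convention for these notes: energies are given in electronic energy at ωB97M-V/def2-TZVP//B3LYP-D3(BJ)/def2-SVP in the gas phase, unless something else is named, and a barrier is counted from the separated molecules. For the saddle point the calculation finds a barrier in electronic energy above the separated molecules at ωB97M-V/def2-TZVP//B3LYP-D3(BJ)/def2-SVP in the gas phase that comes to 16.1 kcal/mol. On the height of the climb, the blind forecast of 14.0 kcal/mol for the barrier in electronic energy above the separated molecules at ωB97M-V/def2-TZVP//B3LYP-D3(BJ)/def2-SVP in the gas phase lies 2.1 kcal/mol under the calculated value. The product side comes with a reaction energy of -47.3 kcal/mol in electronic energy between the separate, relaxed molecules of the two sides at ωB97M-V/def2-TZVP//B3LYP-D3(BJ)/def2-SVP in the gas phase. The blind forecast of -42.0 kcal/mol for the reaction energy in electronic energy between the separate, relaxed molecules of the two sides at ωB97M-V/def2-TZVP//B3LYP-D3(BJ)/def2-SVP in the gas phase lies 5.3 kcal/mol over the calculated value.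

Now the starting point of the count. The two partners can sit in a complex, and from there the same saddle point has a barrier in electronic energy above the complex of the two partners at ωB97M-V/def2-TZVP//B3LYP-D3(BJ)/def2-SVP in the gas phase that comes to 22.1 kcal/mol. At the geometry's own level, counted from the complex of the two partners the barrier in electronic energy at B3LYP-D3(BJ)/def2-SVP in the gas phase is 8.0 kcal/mol higher than counted from the separated molecules. The depth of the complex is no sharp number here: in a double-zeta basis close partners borrow each other's basis functions, and that lowers both the complex and the transition state by a few kcal/mol against the separated molecules.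

Then the level of theory, geometries untouched: keeping the structures of the saddle point and of the minima on both sides as B3LYP-D3(BJ)/def2-SVP gave them, the barrier in electronic energy above the separated molecules in the gas phase is 11.3 kcal/mol at B3LYP-D3(BJ)/def2-SVP, 19.0 kcal/mol at B3LYP/6-31G(d), 14.5 kcal/mol at B3LYP-D3(BJ)/def2-TZVP, 19.5 kcal/mol at M06-2X/def2-TZVP and 16.1 kcal/mol at ωB97M-V/def2-TZVP. As shifts, for my own bookkeeping: set against B3LYP-D3(BJ)/def2-SVP, B3LYP-D3(BJ)/def2-TZVP//B3LYP-D3(BJ)/def2-SVP raises the barrier, counted from the separated molecules, by 3.3 kcal/mol, both in electronic energy in the gas phase. Changing the functional as well, set against B3LYP-D3(BJ)/def2-SVP, M06-2X/def2-TZVP//B3LYP-D3(BJ)/def2-SVP raises the barrier, counted from the separated molecules, by 8.2 kcal/mol, both in electronic energy in the gas phase. And for the remaining one, set against B3LYP-D3(BJ)/def2-SVP, B3LYP/6-31G(d)//B3LYP-D3(BJ)/def2-SVP raises the barrier, counted from the separated molecules, by 7.7 kcal/mol, both in electronic energy in the gas phase.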